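`C/[C:7]([O+:8]=[CH2:6])=[C:2](\[O-:3])[CH2:5]N`

Two bonds carry this step: C6-C5 forms and C5-C2 breaks. In the starting material `C/[C:7]([O+:8]=[CH2:6])=[C:2](\[O-:3])[CH2:5]N` the methylene carbon C5, which bears the amino group, is attached to C2, the carbon that holds the negatively charged O3. C2 is double-bonded to C7, and C7 carries a methyl group and the positively charged O8, which is in turn double-bonded to the terminal methylene C6. In the product `C[C:7]([O:8][CH2:6][CH2:5]N)=[C:2]=[O:3]` the aminomethyl carbon C5 has left C2 and sits on C6. C6-O8 drops to a single bond, so O8 becomes a plain ether oxygen. C2-O3 rises to a double bond, and C2 now has a double bond on each side, one to C7 and one to O3. Both formal charges are gone.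

The migrating carbon travels from one end of the chain C2, C7, O8, C6 to the other. At the saddle point the reacting atoms form a ring of five atoms: C5, C2, C7, O8 and C6. The saddle point and the minima on both sides of it were optimised at B3LYP-D3(BJ)/def2-SVP in the gas phase, and the other levels are single points on those structures.

What a chemist wants to know is plain enough. How high is the climb for moving a carbon group across this ring? And how much does that number move when the level is changed? To fix the terms, what follows is electronic energy at B3LYP-D3(BJ)/def2-SVP in the gas phase wherever nothing else is named, with each barrier counted from the minimum at the reactant end of the path.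

The shifts come before the barriers. Taking the dispersion-free partner of the geometry's own level, set against B3LYP-D3(BJ)/def2-SVP, B3LYP/def2-SVP//B3LYP-D3(BJ)/def2-SVP moves the barrier, counted from the minimum at the reactant end of the path, by 0.7 kcal/mol, which counts as about the same, both in electronic energy in the gas phase. Going on to the next level, set against B3LYP-D3(BJ)/def2-SVP, M06-2X/def2-TZVP//B3LYP-D3(BJ)/def2-SVP lowers the barrier, counted from the minimum at the reactant end of the path, by 2.3 kcal/mol, both in electronic energy in the gas phase.

Now the barriers themselves, in the same order of levels. The calculation gives a barrier of 29.3 kcal/mol in electronic energy above the minimum at the reactant end of the path at B3LYP-D3(BJ)/def2-SVP in the gas phase. The single points on the same structures give a barrier of 30.1 kcal/mol in electronic energy above the minimum at the reactant end of the path at B3LYP/def2-SVP//B3LYP-D3(BJ)/def2-SVP in the gas phase. For the remaining level the calculation gives a barrier of 27.0 kcal/mol in electronic energy above the minimum at the reactant end of the path at M06-2X/def2-TZVP//B3LYP-D3(BJ)/def2-SVP in the gas phase.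

How much energy does the step set free once the charges are quenched? At the geometry's own level the calculation gives a reaction energy of -26.3 kcal/mol in electronic energy between the minima at the two ends of the path at B3LYP-D3(BJ)/def2-SVP in the gas phase. Next comes a reaction energy of -27.2 kcal/mol in electronic energy between the minima at the two ends of the path at B3LYP/def2-SVP//B3LYP-D3(BJ)/def2-SVP in the gas phase. The remaining single points give a reaction energy of -35.3 kcal/mol in electronic energy between the minima at the two ends of the path at M06-2X/def2-TZVP//B3LYP-D3(BJ)/def2-SVP in the gas phase.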